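`COC(=O)O[C@@H]1C[C@H:3]2[C:2](C(=O)OC)=[CH:5][C@@H:1]1[C:6](=O)[O:7]2`

Let us stand at the board and read the groups on the reacting atoms. C2 carries an ester group and is double-bonded to C5. C3 sits beside C2 in the six-membered ring and holds O7. C1 sits beside C5 and holds C6, the carbonyl carbon of the bridge that runs from C1 to C3. The ring carbon next to C1 bears a carbonate group.

Here is the step as drawn: `COC(=O)O[C@@H]1C[C@H:3]2[C:2](C(=O)OC)=[CH:5][C@@H:1]1[C:6](=O)[O:7]2>>COC(=O)O[C@@H]1C[CH:3]=[C:2](C(=O)OC)[CH:5]=[CH:1]1.O=[C:6]=[O:7]`.

The step drawn here, read from left to right, is a retro-Diels-Alder loss of carbon dioxide from the bicyclic adduct of a 2-pyrone and an alkene.

Two bonds break, C1-C6 and C3-O7, and the bridge leaves as carbon dioxide. C1-C5 and C2-C3 rise to double bonds, C5-C2 drops to a single bond, and O7-C6 rises to a double bond.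

From the structures one would expect one cyclic shift of electrons, with a single transition state and a path in one stage. The forecaster reasoned that C3-O7 should be the weaker bond and should break first. It reasoned that the carboxyl fragment could carry negative charge and that C3 could tolerate positive character. C1-C6 should lag, since it would have no such polar help. The forecaster reasoned that the stability of carbon dioxide and of the new diene should pull the transition state toward the reactant side. It judged that two strong bonds would have to weaken first, and that the transition state would be central. The forecaster reasoned that the barrier would come from breaking a carbon-oxygen and a carbon-carbon bond, with conjugation assisting.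

Now we walk the path with one convention on the board: barriers are counted from the minimum at the reactant end of the path; unless something else is named they are given in electronic energy, in the gas phase, at B3LYP-D3(BJ)/def2-SVP. Bond orders are Wiberg bond orders in the IAO basis.

We put a finger on C1-C6 and C3-O7: at 5% of the stretch of the path in which the bonds change the electronic energy at B3LYP-D3(BJ)/def2-SVP in the gas phase is 9.5 kcal/mol above the minimum at the reactant end of the path, with C1-C6 at 1.55 Å (bond order 0.90), C3-O7 at 1.63 Å (0.81).

Where does the transition state lie? The transition state comes at 50% of the stretch of the path in which the bonds change. The blind forecast that the transition state would be central holds: the two breaking bonds have made 54% of their change in bond order at the transition state, on average: by that measure (under 40% early, over 60% late) it is central; where it lies on the way, in per cent of the stretch, is another measure.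

How high is that transition state? The calculation gives a 37.7 kcal/mol barrier in electronic energy above the minimum at the reactant end of the path at ωB97M-V/def2-TZVP//B3LYP-D3(BJ)/def2-SVP in the gas phase. The path's own energies put it at a 31.2 kcal/mol barrier in electronic energy above the minimum at the reactant end of the path at B3LYP-D3(BJ)/def2-SVP in the gas phase. The blind forecast of 34.0 kcal/mol for the barrier in electronic energy above the minimum at the reactant end of the path at B3LYP-D3(BJ)/def2-SVP in the gas phase lies 2.8 kcal/mol over the calculated value.

Do C1-C6 and C3-O7 change together or one after the other? The blind forecast that C3-O7 would change before C1-C6 along the path holds: along the path C1-C6 lags behind C3-O7. In numbers, C3-O7 reaches half of its change at 40% of the stretch of the path in which the bonds change, and C1-C6 reaches half of its change at 55% of that stretch.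

Turning to the shape of the whole profile, the blind forecast that the path would run in one stage holds: the path runs in one stage.

We return to C1-C6 and C3-O7 on the other side of the barrier: at 96% of the stretch of the path in which the bonds change the electronic energy at B3LYP-D3(BJ)/def2-SVP in the gas phase is 10.8 kcal/mol above the minimum at the reactant end of the path, with C1-C6 at 2.38 Å (bond order 0.08), C3-O7 at 2.42 Å (0.03).

At 96% of that stretch the path is not yet at its end: the energy there lies 22.4 kcal/mol above the minimum at the product end of the path.

The step has a reaction energy in electronic energy between the minima at the two ends of the path at B3LYP-D3(BJ)/def2-SVP in the gas phase that comes to -11.6 kcal/mol.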